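`CC(C)/[CH:5]=[S+:1]/[O-:4].C[Si](C)(C)[C:9]#[CH:3]`

How far along its path does the saddle point of this step lie, and where does that stand among the steps of its class?

The structures as drawn carry an isopropyl group on C5 and a trimethylsilyl group on C9 in the reaction `CC(C)/[CH:5]=[S+:1]/[O-:4].C[Si](C)(C)[C:9]#[CH:3]>>CC(C)[C@H:5]1[S:1][O:4][CH:3]=[C:9]1[Si](C)(C)C`. As drawn, from left to right, this step is a 1,3-dipolar cycloaddition of a sulfine (a thiocarbonyl oxide) to an alkyne.

The sulfine is built on the chain C5, S1, O4. C5 is its carbon end: it bears one hydrogen and the isopropyl group, and a double bond joins it to S1. S1 carries a formal positive charge and is joined to O4, which carries a formal negative charge. Neither S1 nor O4 bears a further group. The alkyne is built on C9 and C3, joined by a triple bond. C9 bears the trimethylsilyl group: silicon stands directly on this reacting carbon, with three methyl groups on the silicon. C3 is the terminal carbon and bears one hydrogen.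

Two bonds form: C5-C9 and O4-C3. The carbon end of the sulfine meets the silicon-bearing carbon of the alkyne, and the oxygen end meets the hydrogen-bearing carbon. No bond breaks as drawn. C5-S1 drops to a single bond, and C9-C3 drops to a double bond. S1-O4 is drawn as a single bond on both sides, and the two formal charges are gone from the product.

The product is a neutral ring of five atoms, running C5, S1, O4, C3, C9 and back to C5. The ring's one double bond joins C3 and C9. C5 is a stereocentre, drawn with one configuration, and still bears the hydrogen and the isopropyl group that it had in the sulfine. C9, the ring neighbour of C5, still bears the trimethylsilyl group, and C3, the ring neighbour of O4, keeps its hydrogen. S1 stands between C5 and O4 and bears no substituent. The isopropyl group and the trimethylsilyl group thus stand on neighbouring ring carbons.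

At the saddle point the reacting atoms form a ring of five atoms: C5, S1, O4, C3 and C9.

A bond's progress is the share made of its change in Wiberg bond order from end to end of the path; the energies, electronic, in the gas phase, at B3LYP-D3(BJ)/def2-SVP, count from the complex of the two partners. 16.9 kcal/mol up to the saddle point, -55.4 kcal/mol from end to end of the path. At the saddle point C5-C9 measures 2.33 Å (bond order 0.32) and O4-C3 measures 2.04 Å (bond order 0.35). There the two forming bonds have come 31% of their way on the mean; in its class, 405 steps computed alike, the median is 30% and eight of ten lie between 28% and 31%: this step lies at the upper edge of that span, within a point of its end. Up to a reaction energy of -57.5 kcal/mol, their median, these steps make up the more downhill half, with saddle points at a median of 29%; the other half at 30%: within a point of each other: in this class the two halves do not part; this step is of the less downhill half. The 87 classes computed alike, cut in three by their median reaction energies: in the most downhill third (-107.9 kcal/mol to -31.5 kcal/mol) the classes' saddle points lie at a median of 27%, in the middle third at 39%, in the third at the uphill end (-9.5 kcal/mol to +39.7 kcal/mol) at 51%; this step's class, at -57.5 kcal/mol, is of the first third; for related steps textbooks know this direction, the more downhill the earlier the saddle point, as the Hammond postulate. In this step's class the bonds have come within 2 points of the class's median in eight of ten or more of the steps: so much to allow for on a next step of the class. Oxidised sulfur needs a larger basis than def2-SVP. On the same geometries the more reliable ωB97M-V/def2-TZVP gives this step a barrier of 24.6 kcal/mol and a reaction energy of -44.3 kcal/mol. At ωB97M-V/def2-TZVP the median reaction energy for this step's class would be about -50 kcal/mol in place of -57.5 kcal/mol.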